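`CC(C)c1ccc(-[c:8]2[n:9][s:1][c:7](=O)[o:2]2)cc1`

In the reactant an aryl group, a benzene ring with an isopropyl group para to the point of attachment, sits on C8, and an exocyclic carbonyl oxygen sits on C7; the reaction as drawn is `CC(C)c1ccc(-[c:8]2[n:9][s:1][c:7](=O)[o:2]2)cc1>>CC(C)c1ccc([C:8]#[N+:9][S-:1])cc1.O=[C:7]=[O:2]`. The step drawn here, read from left to right, is a loss of carbon dioxide from a 1,3,4-oxathiazol-2-one to a nitrile sulfide. The heterocycle of the reactant is a five-membered ring whose atoms run C8, N9, S1, C7, O2 and back to C8. It holds three heteroatoms: sulfur S1, oxygen O2 and nitrogen N9. C7 stands between S1 and O2, and its third neighbour is the carbonyl oxygen, so it bears no carbon at all. C8 stands between N9 and O2 and has a carbon of the aryl group as its third neighbour. N9 and S1 are joined to each other, and each has two neighbours, both in the ring. The isopropyl group stands at the opposite end of the benzene ring from C8 and takes part in none of the bond changes. Two ring bonds break, C8-O2 and S1-C7. These two bonds share no atom, so the ring opens into two fragments: C8, N9 and S1 in one, C7 and O2 in the other. C8-N9, drawn as a double bond in the ring, rises to a triple bond, and C7-O2 rises to a double bond. In the nitrile sulfide N9 carries a formal positive charge, and S1, now terminal, carries a formal negative charge. On geometries from B3LYP-D3(BJ)/def2-SVP throughout: electronic energies in the gas phase, with barriers from the reactant at its lowest located minimum. From B3LYP-D3(BJ)/def2-SVP to ωB97M-V/def2-TZVP this step's barrier goes from 33.5 kcal/mol to 41.0 kcal/mol: by +7.5 kcal/mol. Of its class 97 steps are computed alike: for them that move has a median of +7.5 kcal/mol, and eight of ten lie between +6.5 kcal/mol and +8.0 kcal/mol: this step lies inside that span. A next step of this class computed alike: its barrier at B3LYP-D3(BJ)/def2-SVP plus the class's median, give or take 1.0 kcal/mol, is what to expect at ωB97M-V/def2-TZVP: it held in eight of ten or more of these steps. On this step itself 33.5 kcal/mol with the median added gives 41.0 kcal/mol, 0.0 kcal/mol from the 41.0 kcal/mol at ωB97M-V/def2-TZVP: within that allowance.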